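`[H]/N=[C:9](/[O:6]C)[C:1](O)=[CH2:4]`

A ring of four atoms, C9, O6, C4 and C1, holds every bond that changes at the saddle point of `[H]/N=[C:9](/[O:6]C)[C:1](O)=[CH2:4]>>C[O:6][CH2:4][C:1](O)=[C:9]=N`. A carbon-oxygen bond forms, a carbon-oxygen bond breaks, a carbon-carbon single bond becomes a double bond and a carbon-carbon double bond becomes a single bond: this pattern the step shares with the other members of its class, steps that start from one molecule, all from two public data sets, all recomputed at one level. The sorting looks at the changing bonds and at which of them share an atom, at nothing beyond in the molecule; the members hold up to 10 non-hydrogen atoms. The reactant `[H]/N=[C:9](/[O:6]C)[C:1](=[CH2:4])O` is a single open-chain molecule built on a chain of three carbon atoms, C9, C1 and C4. C1, in the middle of this chain, bears a hydroxyl group and is joined to C4 by a double bond, so this part of the molecule is an enol. C4 is a methylene end, with two hydrogens and C1 as its one neighbour among the heavy atoms. C9, at the other end of the chain, is joined to C1 by a single bond, to O6 by a single bond and to a nitrogen by a double bond, and that nitrogen bears one hydrogen. O6 carries a methyl group, and with it forms a methoxy group on C9. In the step, C9-O6 breaks and C4-O6 forms; C1-C4 drops to a single bond and C9-C1 rises to a double bond. Reactant and product are isomers. The product `C[O:6][CH2:4][C:1](O)=[C:9]=N` is a ketenimine: C9 now bears two double bonds, one to C1 and one to the nitrogen, and C4 bears the methoxy group. Measured from the minimum at the reactant end of the path, the two barriers share one level, B3LYP-D3(BJ)/def2-SVP, which also gave geometries and harmonic frequencies; the gas counts as ideal, 1 atm, 298.15 K; in this class one molecule passes through the saddle point. To the electronic barrier are added the changes in zero-point energy and thermal enthalpy and the entropy term, which is minus the temperature times the change in entropy. This step's barrier: 85.9 kcal/mol in electronic energy, 83.2 kcal/mol in free energy; the correction is -2.7 kcal/mol. The class is counted over 284 steps: their median correction is -2.2 kcal/mol, and four in five of them fall between -3.3 kcal/mol and -0.7 kcal/mol; the step told here lies inside that range. An estimate for a further step of the class: its electronic barrier with 2.2 kcal/mol taken off, give or take 1.5 kcal/mol; at least four counted steps in five bear that out. On this step the rule predicts 83.7 kcal/mol, the calculation finds 83.2 kcal/mol, 0.5 kcal/mol away, inside the margin.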